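`C[CH-:3]/[NH+:7]=[N:5]/O.[CH4:2]`

On C3 sit a methyl group and a hydrogen, on N7 a hydrogen and on N5 a hydroxy group, and the other molecule is methane: `C[CH-:3]/[NH+:7]=[N:5]/O.[CH4:2]>>C[CH:3]([NH:7][NH:5]O)[CH3:2]`. A carbon-carbon bond forms, a hydrogen-nitrogen bond forms, a carbon-hydrogen bond breaks and a nitrogen-nitrogen double bond becomes a single bond: this pattern the step shares with the other members of its class, steps that start from two molecules, all from a public data set, all recomputed at one level. The sorting looks at the changing bonds and at which of them share an atom, at nothing beyond in the molecules; the members hold up to 9 non-hydrogen atoms.

What is each molecule? The one with these groups is an open chain of five non-hydrogen atoms. It runs from the methyl group through C3 and N7 to N5 and ends in the hydroxy group. C3 carries a formal negative charge and its neighbour N7 a formal positive charge, and a double bond joins N7 to N5. The molecule as a whole is neutral. Methane is C2 with four hydrogens, H2 being one of them.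

Which bonds change between the named atoms? C3-C2 forms, joining a carbon of the chain to the carbon of methane. C2-H2 breaks, and N5-H2 forms in the same step.

What is new in the product, `C[CH:3]([CH3:2])[NH:7][NH:5]O`? C3 now bears two methyl groups, C2 being the new one, and N5 bears the former H2 beside its hydroxy group. Neither formal charge remains.

The two barriers are taken from the separated molecules; one level serves throughout, B3LYP-D3(BJ)/def2-SVP in the gas phase, for geometries and harmonic frequencies too; in this class two molecules meet at the saddle point. To the electronic barrier is added the change in zero-point energy, the energy that a molecule's vibrations keep even at absolute zero. This step has an electronic barrier of 41.5 kcal/mol; with zero-point energy it stands at 41.4 kcal/mol: a correction of -0.1 kcal/mol. Four in five of 36 counted steps of the class show a correction from -2.0 kcal/mol to -0.4 kcal/mol, median -1.1 kcal/mol; this step's correction lies over that range. A margin of 0.9 kcal/mol around the electronic barrier less 1.1 kcal/mol took in at least four in five of these steps: keep it for a further step. Here: 41.5 kcal/mol less 1.1 kcal/mol leaves 40.4 kcal/mol, against 41.4 kcal/mol computed: 1.0 kcal/mol apart, outside the margin.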